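Read from `C[C:3](=[CH2:8])[CH-:5][N+:9]#[C:4]c1c(F)c(F)c(F)c(F)c1F>>C[C:3]1=[CH:5][N:9]=[C:4](c2c(F)c(F)c(F)c(F)c2F)[CH2:8]1`, the one bond to be made is C4-C8, and no bond breaks as drawn. C3-C8 drops to a single bond, and C5-C3 rises to a double bond. The drawn triple bond between nitrogen and carbon ends as a double bond in the ring. The step drawn here, read from left to right, is a 1,5-electrocyclisation of a C-vinyl nitrile ylide.

What sits on the reacting atoms? C4 carries the pentafluorophenyl ring, C3 carries a methyl group, and C8 is a methylene end with two hydrogens. C5 bears one hydrogen and is drawn with a minus sign, and its neighbour N9 is drawn with a plus sign. The product holds a five-membered ring. Its members are C3, C5, N9, C4 and C8, with the methyl group outside the ring on C3 and the pentafluorophenyl ring outside it on C4.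

The drawing gives only the two ends of the step; everything between them has to come from the calculation. In what follows, the bond orders are of Wiberg's kind, in the IAO basis and the charges are IAO charges, at B3LYP-D3(BJ)/def2-SVP.

Does the path pass through one stage or several? The path runs in one stage. How far apart are C4 and C8 at the saddle point? The optimised structure has C4-C8 at 2.44 Å at the transition state, set against C4-C8 at 1.52 Å at the product end of the path. How much of the new bond exists there, and what has happened around it? The new link shows a bond order of 0.31 for C4-C8 at the transition state. The neighbouring bonds show a bond order of 1.55 for C3-C8, a bond order of 1.30 for C5-C3 and a bond order of 1.42 for C5-N9. C4-C8 stands at 25% of its change in bond order. Where does that place the saddle point between reactant and product? This is an early transition state.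

Does the charge shift at the two ends of the new bond? C4 carries a charge of -0.06 e on C4 at the reactant end of the path and a charge of 0.01 e on C4 at the transition state. C8 carries a charge of -0.32 e on C8 at the reactant end of the path and a charge of -0.33 e on C8 at the transition state.

Now the energy. What follows is electronic energy at M06-2X/def2-TZVP on geometries from B3LYP-D3(BJ)/def2-SVP in the gas phase, with each barrier counted from the reactant at its lowest located minimum, wherever nothing else is named. How high is the climb? The step has to pass a 14.6 kcal/mol barrier in electronic energy above the reactant at its lowest located minimum at M06-2X/def2-TZVP//B3LYP-D3(BJ)/def2-SVP in the gas phase. Does a surrounding medium move that figure? Going from the gas phase to the SMD (solvation model based on density) continuum model of acetonitrile at B3LYP-D3(BJ)/def2-SVP, in electronic energy, moves the barrier, counted from the reactant at its lowest located minimum, by 0.6 kcal/mol: the two values count as about the same. The other medium tested gives a parallel check: going from the gas phase to the SMD (solvation model based on density) continuum model of toluene at B3LYP-D3(BJ)/def2-SVP, in electronic energy, moves the barrier, counted from the reactant at its lowest located minimum, by 0.3 kcal/mol: the two values count as about the same. Where does the step end? The ring closure comes out with a -45.0 kcal/mol reaction energy in electronic energy between the reactant and the product, each at its lowest located minimum at M06-2X/def2-TZVP//B3LYP-D3(BJ)/def2-SVP in the gas phase.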